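`CCO[C:6]1=[CH:8][S:3][C@@H:5]1C`

Which of S3-C5, S3-C8, C6-C5 and C8-C6 have to be made or broken in `CCO[C:6]1=[CH:8][S:3][C@@H:5]1C>>CCO/[C:6]([CH:8]=[S:3])=[CH:5]\C`?

The step drawn here, read from left to right, is a four-electron ring opening of a 2H-thiete.

What is each molecule? The reactant is a four-membered ring of one sulfur and three carbon atoms, with one double bond between two of the carbons. The product is an open chain, an enol ether that carries a thioaldehyde group.

What happens at the bonds? S3-C5 breaks, and the ring opens. S3-C8 rises to a double bond, which is new on the product side. C6-C5 rises to a double bond, also new there. C8-C6 drops to a single bond.

What sits at the reacting atoms? C6 bears the ethoxy group. C5 bears a methyl group and one hydrogen, and it is a stereocentre in the reactant. C8 bears one hydrogen. S3 ends as the terminal atom of the thioaldehyde group. The product's C6-C5 double bond is drawn with a defined geometry.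

Reaction energies are differences between the reactant and the product, each at its lowest located minimum; the comparison is of electronic energies in the gas phase; both levels are run on one set of geometries, from B3LYP-D3(BJ)/def2-SVP.

From M06-2X/def2-TZVP to ωB97M-V/def2-TZVP this step's reaction energy goes from -1.4 kcal/mol to 0.0 kcal/mol: the reaction energy shifts by +1.4 kcal/mol.

In this class, with 106 steps counted, the median shift is +1.4 kcal/mol and eight of ten fall between +0.6 kcal/mol and +2.1 kcal/mol; among those counted, this step lies inside that span.

Given a further step of the class, the class's rule gives that step's reaction energy at ωB97M-V/def2-TZVP as the one at M06-2X/def2-TZVP plus 1.4 kcal/mol, with a margin of 0.8 kcal/mol (how far that span reaches from its median); the margin tells how well the one level can stand in for the other in this class, not how accurate either is; in this class the margin exceeds half of the median shift (0.8 kcal/mol against 1.4 kcal/mol): eight of ten counted steps shift the same way, by anything from +0.6 kcal/mol to +2.1 kcal/mol, so the rule gives the direction rather than the size.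

Worked on this step, -1.4 kcal/mol plus 1.4 kcal/mol makes 0.0 kcal/mol: the value at ωB97M-V/def2-TZVP, to the tenth; without the median shift the two values lie 1.4 kcal/mol apart.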